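`N#C[C:11]1=[C:9](C#N)[C@@:4]2(C3OCCO3)[CH:3]=[CH:2][C@@H:10]1[CH2:8][CH2:6]2`

Let us begin with the two bridgeheads of this bicycle, C4 and C10. C4 carries a dioxolane ring, attached through the ring carbon between its two oxygens, and C10 carries a hydrogen. Next to C4 stands C9 and next to C10 stands C11. Each of these bears a cyano group, and a double bond joins them. The remaining neighbours form two further bridges: C3 and C2 on one side, joined by a double bond, and C6 and C8 on the other, joined by a single bond, with C6 on C4 and C8 on C10.

The reaction as drawn is `N#C[C:11]1=[C:9](C#N)[C@@:4]2(C3OCCO3)[CH:3]=[CH:2][C@@H:10]1[CH2:8][CH2:6]2>>N#C[c:11]1[c:9](C#N)[c:4](C2OCCO2)[cH:3][cH:2][cH:10]1.[CH2:8]=[CH2:6]`.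

The step drawn here, read from left to right, is a retro-Diels-Alder loss of an alkene from a bicyclooctadiene to an arene.

On the left, C4-C6 breaks. C10-C8 breaks too. C8-C6 rises to a double bond, and that pair of carbons departs as ethene. The ring of C4, C9, C11, C10, C2 and C3 has six members as drawn, and it remains behind as the arene, still carrying both cyano groups and the dioxolane ring.

The saddle point and the minima on both sides were optimised at B3LYP-D3(BJ)/def2-SVP, and each other level here is a single point on those geometries. So we have open questions at the board. How high is this saddle point? How far does the number shift from one level to another? And what separates the two ends of the step?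

Barriers are counted from the reactant at its lowest located minimum; unless something else is named they are given in electronic energy, in the gas phase, at B3LYP-D3(BJ)/def2-SVP.

We begin with the shifts, taking M06-2X/6-31G(d) to start: in electronic energy in the gas phase, the change from B3LYP-D3(BJ)/def2-SVP to M06-2X/6-31G(d)//B3LYP-D3(BJ)/def2-SVP raises the barrier, counted from the reactant at its lowest located minimum, by 5.7 kcal/mol. Next comes PBE0-D3(BJ)/def2-SVP: in electronic energy in the gas phase, the change from B3LYP-D3(BJ)/def2-SVP to PBE0-D3(BJ)/def2-SVP//B3LYP-D3(BJ)/def2-SVP raises the barrier, counted from the reactant at its lowest located minimum, by 6.5 kcal/mol.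

Now for the barriers themselves. In the calculation, on the geometries optimised at B3LYP-D3(BJ)/def2-SVP, the saddle point's and those of the minima on both sides, the barrier in electronic energy above the reactant at its lowest located minimum in the gas phase comes to 31.2 kcal/mol at B3LYP-D3(BJ)/def2-SVP, 36.9 kcal/mol at M06-2X/6-31G(d) and 37.7 kcal/mol at PBE0-D3(BJ)/def2-SVP.

That leaves the two ends of the step, the bicycle on one side and the arene with ethene on the other. Here we read a 5.4 kcal/mol reaction energy in electronic energy between the separate, relaxed molecules of the two sides at B3LYP-D3(BJ)/def2-SVP in the gas phase. Next comes a 10.7 kcal/mol reaction energy in electronic energy between the separate, relaxed molecules of the two sides at M06-2X/6-31G(d)//B3LYP-D3(BJ)/def2-SVP in the gas phase, and then a 15.8 kcal/mol reaction energy in electronic energy between the separate, relaxed molecules of the two sides at PBE0-D3(BJ)/def2-SVP//B3LYP-D3(BJ)/def2-SVP in the gas phase.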